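Exam question: for the step `Cl[C:1]#[N+:2][N-:3]c1ccccc1.C[C@H](C(F)F)[CH:4]=[O:9]>>C[C@H](C(F)F)[C@H:4]1[N:3](c2ccccc2)[N:2]=[C:1](Cl)[O:9]1`, in which partner A is `Cl[C:1]#[N+:2][N-:3]c1ccccc1`, which bears C1, N2 and N3, and partner B is `C[C@@H]([CH:4]=[O:9])C(F)F`, which bears C4 and O9, which bonds change, what does the transition state look like, and how high is the barrier?

Answer. The frontier orbitals open the analysis: the calculation places the HOMO of partner A at -6.1 eV at B3LYP-D3(BJ)/def2-SVP and the LUMO of partner A at -2.4 eV at B3LYP-D3(BJ)/def2-SVP. The second reactant has the HOMO of partner B at -7.5 eV at B3LYP-D3(BJ)/def2-SVP and the LUMO of partner B at -1.3 eV at B3LYP-D3(BJ)/def2-SVP. Which pairing of filled and empty orbitals lies closer in energy? The gap from the HOMO of partner A to the LUMO of partner B at B3LYP-D3(BJ)/def2-SVP, 4.8 eV, is smaller than the gap from the HOMO of partner B to the LUMO of partner A at B3LYP-D3(BJ)/def2-SVP, 5.1 eV.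

The step drawn here, read from left to right, is a 1,3-dipolar cycloaddition of a nitrile imine to a carbonyl group.

Now the structures. Partner A has chlorine on C1, a triple bond from C1 to N2, a formal positive charge on N2, and a formal negative charge on N3, which also carries the phenyl ring. Partner B is an aldehyde: C4 carries one hydrogen and is joined to a stereocentre bearing a methyl group and a difluoromethyl group. Two bonds have to form, C1-O9 and N3-C4. The carbonyl bond O9-C4 drops to a single bond. C1-N2, drawn triple on the left, is drawn double on the right. The product is a five-membered ring that keeps chlorine on C1 and the phenyl ring on N3.

Three questions remain open. How far have the new bonds come at the transition state? Are they equally advanced? Which partner gives up electrons?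

At the transition state the reacting atoms form a ring of five atoms. The optimised saddle point has lengths of 2.02 Å for C1-O9 and 2.21 Å for N3-C4 at the transition state. For comparison, the closed ring has C1-O9 measuring 1.36 Å at the product end of the path and N3-C4 measuring 1.47 Å.

The bond orders are of Wiberg's kind, in the IAO basis and the charges are IAO charges, at B3LYP-D3(BJ)/def2-SVP. The new bonds stand at a bond order of 0.27 for C1-O9 at the transition state and a bond order of 0.29 for N3-C4. In terms of progress, C1-O9 has covered 25% of the way to its product bond order, and N3-C4 has covered 28% of the way to its product bond order. At the transition state, N3-C4 and C1-O9 are about equally far along. The bonds of the starting skeleton appear as a bond order of 1.97 for C1-N2 at the transition state, a bond order of 1.58 for O9-C4 and a bond order of 1.38 for N2-N3.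

Where on the way from reactants to product does this structure lie? The two forming bonds have made 27% of their change in bond order on average, and this is an early transition state. As for the overall course, the path has a single stage.

The direction of electron flow comes from the charges on the two fragments: partner A has given up 0.10 e of charge at the transition state, and partner B has taken up 0.10 e of charge at the transition state.

That leaves the energies. What follows is electronic energy at ωB97M-V/def2-TZVP on geometries from B3LYP-D3(BJ)/def2-SVP in the gas phase, with each barrier counted from the complex of the two partners, wherever nothing else is named. How high is the step? The calculation gives a 9.0 kcal/mol barrier at ωB97M-V/def2-TZVP//B3LYP-D3(BJ)/def2-SVP in the gas phase, in electronic energy, above the complex of the two partners.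

Where does the step end? The ring closes with a -54.9 kcal/mol reaction energy at ωB97M-V/def2-TZVP//B3LYP-D3(BJ)/def2-SVP in the gas phase, in electronic energy, between the minima at the two ends of the path.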